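Bonds to make and break in `C1O[C@H:8]1[C:3](=[O:9])[NH2:4]>>C1O[C@H:8]1[O+:9]=[C-:3][NH2:4]`: O9-C8 and C3-C8. A carbon-oxygen bond forms and a carbon-carbon bond breaks: this pattern the step shares with the other members of its class, steps that start from one molecule, all from two public data sets, all recomputed alike. For the class it counts which bonds change and which of them share an atom, nothing else in the molecule; no member has more than 9 non-hydrogen atoms.

The reactant is a small epoxide carrying a primary amide, with six non-hydrogen atoms in all, four of them labelled, and no formal charges. The epoxide ring has three members: C8, an unlabelled methylene carbon and an unlabelled ring oxygen. C8 is a stereocentre and bears one hydrogen. Its one substituent outside the ring is the amide carbon C3. C3 is a carbonyl carbon with no hydrogen: doubly bonded to O9, singly bonded to N4 and joined to C8. N4 carries two hydrogens, and O9 is bonded to C3 alone. Reactant and product are isomers, and both are neutral overall. C8, with its ring, passes from C3 to O9, the two neighbouring atoms of the carbonyl group. At the saddle point C3, O9 and C8 form a ring, and N4 lies outside it. New in the product is the O9-C8 bond: O9 now links C3 to C8 and bears a formal positive charge. C3, with O9 and N4 as its two neighbours, bears a formal negative charge.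

Counted from the minimum at the reactant end of the path: electronic energies, gas phase, geometries from B3LYP-D3(BJ)/def2-SVP throughout. The barrier of this step: 99.6 kcal/mol at M06-2X/def2-TZVP; 98.0 kcal/mol at ωB97M-V/def2-TZVP; the move, -1.6 kcal/mol. Eight of ten of the 46 steps of its class computed alike show a move between -3.0 kcal/mol and +0.3 kcal/mol, with a median of -0.8 kcal/mol: this step lies inside that span. Here the allowance outweighs the class's median move, -0.8 kcal/mol; for a next step of this class computed alike, add the class's median to its barrier at M06-2X/def2-TZVP and allow 2.2 kcal/mol either way for the barrier at ωB97M-V/def2-TZVP: the sum lay that near in eight of ten or more of the steps counted. With nothing added this step's barriers at M06-2X/def2-TZVP and at ωB97M-V/def2-TZVP lie 1.6 kcal/mol apart; with the median added the sum reads 98.8 kcal/mol and misses by 0.8 kcal/mol: within the allowance. This step belongs to the 46 steps counted.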